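How much energy does this one step demand? I write it down: `c1c(-c2[nH]c3c(c2)cccn3)nnn1C[c:9]1[cH:7]n(S(=O)(=O)c2ccccc2)c2ncccc21.[CH3:8]>>c12N([C@H:7]([C:9](c2cccn1)Cn1cc(nn1)-c1[nH]c2c(c1)cccn2)[CH3:8])S(=O)(=O)c1ccccc1`.

In kind, the step is an addition of a small carbon radical to a carbon of a five-membered aromatic ring.

I read the left side. C7 carries one hydrogen and is part of the five-membered ring, bonded to C9 and to the ring nitrogen. That nitrogen bears the phenylsulfonyl group. C9 bears a methylene group, which links it to a triazole ring. C8 is the carbon of the methyl radical.

Now the right side. C7 holds C8, its hydrogen, the ring nitrogen and C9. C9 is the carbon drawn with the unpaired electron. So I have my bonds. C7-C8 forms. C7-C9 falls to a single bond. As drawn, no bond breaks.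

Two questions now. How close is C8 to C7 at the saddle? And how long is C7-C9 there?

I take the new bond. The calculation places C7-C8 at 2.25 Å at the transition state, beside C7-C8 at 1.53 Å at the path's product end.

Now the ring bond. I line up C7-C9 at 1.35 Å at the reactant end, C7-C9 at 1.38 Å at the saddle point and C7-C9 at 1.50 Å at the product end.

I am ready for the energy, and I fix the terms: the measure is gas-phase electronic energy, from the isolated molecules. The structures and energies were obtained with a neural network potential named OrbMol v2. The step demands a barrier of 5.7 kcal/mol. One starting conformer stands behind the barrier.

Where does the step finish? For the two sides I write down a -31.4 kcal/mol reaction energy between the isolated, relaxed molecules of both sides. The potential mimics ωB97M-V with def2-TZVPD. The energy of the separated reactants was raised by four tenths of a kcal/mol, a correction fitted to DFT on related steps.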